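The moving part of `[nH]1[c:6]([n:3]([c:7](-[c:8]2ccccc2)n1)-[c:2]1[cH:4]ccc([c:5]1C)C)=S`, case A, is N3-C2, the bond from a nitrogen of a triazole ring to a carbon of a benzene ring. The origin of both geometries and energies is a neural network potential, OrbMol v2. Around N3-C2 of case A, C5 bears a methyl group, C4 bears a hydrogen, C7 bears an aryl ring and C6 bears a sulfur substituent. A further methyl group sits on the ring carbon bonded to C5, and the triazole ring holds a hydrogen on the nitrogen bonded to C6. The group joined through C7-C8 of case A turns as well. That group is an unsubstituted phenyl ring.

In `[c:13]1([c:16](-[c:12]2[cH:11]cnc[c:15]2[CH3:9])[cH:14]c(C2CCN(CC2)C)[nH]1)-[c:17]1ccc(cc1)F`, case B, the moving part is C12-C16, which joins a pyridine ring to a pyrrole ring. The pyridine nitrogen sits opposite C12, and the pyrrole ring carries a piperidine ring, itself bearing a methyl group on nitrogen, at the carbon bonded to C14. Around C12-C16 of case B, C11 bears a hydrogen, C15 bears a methyl group, C14 bears a hydrogen and C13 bears an aryl ring. C13-C17 of case B turns as well on the way. The ring on C17 holds a fluorine atom opposite that bond.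

In `c1c2c(c(C(O)=O)[nH][c:18]2[c:21]([cH:23]c1)-[c:25]1[c:19](ccc[cH:24]1)[CH3:20])CCCO`, case C, the moving part is C25-C21, which joins a benzene ring to the benzene half of an indole. The pyrrole half of that indole carries a carboxylic acid group on the carbon bonded to its nitrogen, and a hydroxypropyl chain on the neighbouring carbon. Of the four atoms beside the axis of case C, C18 belongs to a fused ring, C23 bears a hydrogen, C19 bears a methyl group and C24 bears a hydrogen. Here C18 is also bonded to the indole nitrogen.

Each shows the passage of two joined aromatic rings through one plane. Going through the plane brings C7 of case A past C4 and C6 past C5. Going through the plane brings C15 of case B past C14 and C11 past C13. Going through the plane brings C19 of case C past C23 and C24 past C18. These molecules differ in more than the groups next to the axis. How do the barriers of the three rank?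

The geometry of each passage comes first, taken case by case in the order of the drawings. The angle between the two ring planes of case A is about 70° in the form it leaves, 8° in the transition state and about 70° in the form it reaches. On the edge where C7 of case A faces C4, the closest contact at the saddle point is C8···H4 at 2.17 Å. At the transition state the angle between the two ring planes of case B comes to 0°; it is about 55° in the form it leaves and about 55° in the form it reaches. Where C15 of case B passes C14, H9···H14 closes to 2.10 Å at the transition state. The twist about C25-C21 of case C is about 65° in the form it leaves, 3° in the transition state and about 65° in the form it reaches. At the saddle point, where C19 of case C meets C23, H20···H23 is down to 1.90 Å. The potential was trained to match ωB97M-V with def2-TZVPD. The energies follow, taken along each path from start to end. Barriers start from the first minimum, as gas-phase electronic energy. The path over the top demands a climb of 33.5 kcal/mol to the saddle point for case A. The other two profiles give a barrier of 6.3 kcal/mol for case B and a 14.6 kcal/mol barrier for case C. One starting conformer of each molecule was followed. The end of case A lies at 0.0 kcal/mol against the start, which counts as level. End minus start of case B comes to 0.2 kcal/mol, and the two count as level. Each molecule has one located transition state here, and more may exist. End minus start of case C is 0.0 kcal/mol, too little to call one the lower. The barriers rise in the order case B, case C, case A.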